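The first partner, `C[C:3]#[N+:9][O-:7]`, is a chain of three reacting atoms: the carbon C3, which carries a methyl group, the nitrogen N9 with a formal positive charge, and the terminal oxygen O7 with a formal negative charge. The second partner, `COC(=O)[C:8]1=[CH:1]CCC1=O`, is a five-membered carbon ring that holds a double bond between C1 and C8. C8 carries a methyl ester group and sits next to the ring ketone; C1 carries a hydrogen and is joined on its other side to a methylene group. With the labels in place the reaction is `C[C:3]#[N+:9][O-:7].COC(=O)[C:8]1=[CH:1]CCC1=O>>COC(=O)[C@:8]12C(=O)CC[C@H:1]1[C:3](C)=[N:9][O:7]2`. In the product `COC(=O)[C@@:8]12[O:7][N:9]=[C:3](C)[C@@H:1]1CCC2=O`, C3 is bonded to C1 and O7 to C8, so a second five-membered ring has been fused onto the carbocycle, and C8 has become a quaternary carbon that bears the ester group, the ketone carbon, C1 and O7.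

Two bonds form, C3-C1 and O7-C8. As drawn, C3-N9 drops to a double bond and C1-C8 drops to a single bond. The reacting atoms C3, N9, O7, C8 and C1 make up a ring of five atoms at the transition state, with a conjugated carbonyl group turned s-cis to the reacting C1-C8 double bond. Three matters are open. How high is the barrier? Where along the path does the transition state lie? Do the carbon-carbon bond and the carbon-oxygen bond change in one motion, or one after the other?

Two conventions are needed for what comes next. For every energy, the level is B3LYP-D3(BJ)/def2-SVP in the gas phase and the energies are given in electronic energy, unless something else is named; a barrier is counted from the complex of the two partners. For the measure of bonding, by bond order is meant the Wiberg bond order in the IAO basis, by charge the IAO charge.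

The path is taken from the reactant end, and the things to look at are the two gaps between the partners, from C3 to C1 and from O7 to C8. In the calculation, 3% into the stretch of the path in which the bonds change, the electronic energy at B3LYP-D3(BJ)/def2-SVP in the gas phase stands at 10.5 kcal/mol above the complex of the two partners; C3-C1 is 2.48 Å long (bond order 0.08), O7-C8 is 2.63 Å long (0.04).

The next thing to look at is the top of the profile and its position. On the computed path the transition state comes at 31% of the stretch of the path in which the bonds change. What do the two gaps look like there? The optimised saddle point is the place where, 31% into the stretch of the path in which the bonds change, the electronic energy at B3LYP-D3(BJ)/def2-SVP in the gas phase stands at 16.7 kcal/mol above the complex of the two partners; C3-C1 is 2.07 Å long (bond order 0.37), O7-C8 is 2.42 Å long (0.17). The computed profile has a barrier in electronic energy above the complex of the two partners at B3LYP-D3(BJ)/def2-SVP in the gas phase that comes to 16.7 kcal/mol. A single-point energy on the same geometry yields a barrier in electronic energy above the complex of the two partners at ωB97M-V/def2-TZVP//B3LYP-D3(BJ)/def2-SVP in the gas phase that comes to 20.0 kcal/mol.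

The question of sequence concerns the whole stretch and is put to both new bonds. As for the carbon-carbon bond, C3-C1 is half changed at 38% of the stretch of the path in which the bonds change. As for the carbon-oxygen bond, O7-C8 is half changed at 64% of that stretch. The calculation finds that along the path O7-C8 lags behind C3-C1.

What remains is the product end, where the new heterocycle is closed and the same two distances can be read as bonds of the fused bicycle. There, 99% into the stretch of the path in which the bonds change, the electronic energy at B3LYP-D3(BJ)/def2-SVP in the gas phase stands at 18.2 kcal/mol below the complex of the two partners; C3-C1 is 1.52 Å long (bond order 0.97), O7-C8 is 1.57 Å long (0.83).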